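The forecaster thought first that the molecule on the left of the arrow should be a very reactive one. The reaction as drawn is `CC/[CH:6]=[N+:2](/C)[CH2-:4].c1coc([C:1]#[CH:7])c1>>CC[C@@H:6]1[N:2](C)[CH2:4][CH:7]=[C:1]1c1ccco1`.

The step drawn here, read from left to right, is a 1,3-dipolar cycloaddition of an azomethine ylide to an alkyne.

Partner A is `[CH2-:4]/[N+:2](C)=[CH:6]\CC`, which bears N2, C4 and C6, and partner B is `[CH:7]#[C:1]c1ccco1`, which bears C1 and C7.

What can be read off the drawing before anything is estimated? C4 is a methylene carbon with a formal negative charge. It is bonded to N2, which carries a formal positive charge and a methyl group and is doubly bonded to C6, the carbon with the ethyl group. C1 carries the furan ring, C7 carries a hydrogen, and the two share a triple bond. Two bonds must form, C6-C1 and C4-C7, and the five atoms C1, C6, N2, C4 and C7 end up in one five-membered ring. C6-N2 drops to a single bond, and the bond between C1 and C7 is drawn double in the product.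

How high should the climb be from the complex of the two partners? The forecaster reasoned that the filled orbital of the ylide would lie very high. It judged that a terminal alkyne with an aryl group would be a reasonable partner, so the barrier should be low.

Where should the two reacting pairs of atoms stand at the saddle point? The forecaster reasoned that C4 would be the electron-richer end of the dipole and that C7 would be the more accessible alkyne carbon. It expected C4-C7 to be fairly short for that reason. C6-C1 should stay clearly longer because the orbital match there would be weaker.

And how much of the change should be done by the saddle point? The forecaster reasoned that the step should release a great deal of energy, so the transition state should resemble the reactants and stand early.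

Each of these claims needs a number, and geometry comes first. What distance separates C6 and C1 at the saddle point? The optimised structure has C6-C1 at 2.65 Å at the transition state.

The forecast of 2.55 Å for C6-C1 is 0.10 Å shorter than the calculated value and counts as a hit.

The second pair of atoms needs the same check, and the calculation places C4-C7 at 2.41 Å.

The forecast of 2.20 Å for C4-C7 is 0.21 Å shorter than the calculated value.

A distance means little without its end point, so the finished ring is the reference, with C6-C1 at 1.52 Å at the product end of the path and C4-C7 at 1.50 Å.

How far have the bonds come by then? That question needs bond orders, and the charges are IAO charges and the bond orders are of Wiberg's kind, in the IAO basis, at B3LYP-D3(BJ)/def2-SVP. The new bonds carry a C6-C1 bond order of 0.15 at the transition state and a C4-C7 bond order of 0.25. The old bonds of the two partners stand at a C6-N2 bond order of 1.38, a C4-N2 bond order of 1.30 and a C1-C7 bond order of 2.56. C6-C1 has covered 13% of the way to its product bond order, and C4-C7 has covered 21% of the way to its product bond order. Over both bonds, the two forming bonds have made 17% of their change in bond order on average.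

The blind forecast that the transition state would be early holds: the saddle point is early.

Does charge pass between the partners on the way up? In the calculation, partner A has given up 0.20 e of charge at the transition state, and partner B has taken up 0.20 e of charge at the transition state. What separates the frontier orbitals of the two partners? The gap from the HOMO of partner A to the LUMO of partner B at B3LYP-D3(BJ)/def2-SVP, 3.2 eV, is smaller than the gap from the HOMO of partner B to the LUMO of partner A at B3LYP-D3(BJ)/def2-SVP, 6.2 eV.

Next comes the energy, and its terms have to be fixed: energies are given in electronic energy at ωB97M-V/def2-TZVP//B3LYP-D3(BJ)/def2-SVP in the gas phase and a barrier is counted from the complex of the two partners, unless something else is named. What does it cost to bend each partner into its saddle-point shape? The electronic distortion energy of partner A at B3LYP-D3(BJ)/def2-SVP in the gas phase, 5.7 kcal/mol, and that of partner B, 4.9 kcal/mol, are about the same.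

What do the bent partners offer in return? Between them the calculation finds an electronic interaction energy of -14.6 kcal/mol between the two distorted partners at the transition state at B3LYP-D3(BJ)/def2-SVP in the gas phase.

What separates the two ends of the path? The answer is a reaction energy of -82.5 kcal/mol in electronic energy between the minima at the two ends of the path at ωB97M-V/def2-TZVP//B3LYP-D3(BJ)/def2-SVP in the gas phase.

That leaves the height of the climb itself, and the step has a 4.3 kcal/mol barrier in electronic energy above the complex of the two partners at ωB97M-V/def2-TZVP//B3LYP-D3(BJ)/def2-SVP in the gas phase.

The blind forecast of 9.0 kcal/mol for the barrier in electronic energy above the complex of the two partners at ωB97M-V/def2-TZVP//B3LYP-D3(BJ)/def2-SVP in the gas phase lies 4.7 kcal/mol over the calculated value.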